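`Fc1ccccc1[C:5]#[N+:9][S-:7].COC[C:8]#[CH:4]>>COC[c:8]1[c:5](-c2ccccc2F)[n:9][s:7][cH:4]1`

`Clc1ccc([C:5]#[N+:9][S-:7])cc1.COC[C:8]#[CH:4]>>COC[c:8]1[c:5](-c2ccc(Cl)cc2)[n:9][s:7][cH:4]1`

Each of the two reactions drawn here, read from left to right, is a 1,3-dipolar cycloaddition of a nitrile sulfide to an alkyne.

Both the 2-fluorophenyl member and the 4-chlorophenyl member use one alkyne, methyl propargyl ether, whose terminal carbon C4 carries a hydrogen and whose internal carbon C8 carries a methylene group bonded to the methoxy oxygen. Both also use a nitrile sulfide with the atom chain C5, N9, S7: C5-N9 is a triple bond, N9 bears a formal positive charge and S7 a formal negative charge. Two bonds form in each reaction, C5-C8 and S7-C4, and no bond breaks as drawn. C5-N9 and C8-C4, triple bonds in the reactants, stand in the products as bonds of the new ring. Each product holds a five-membered ring of one sulfur, one nitrogen and three carbon atoms. Around that ring the atoms run C5, N9, S7, C4, C8. The changed group is the aryl group on C5, an atom of the new bond C5-C8. The 2-fluorophenyl member has fluorine on the ring carbon next to the one attached to C5; the 4-chlorophenyl member has chlorine on the ring carbon opposite the one attached to C5. The halogen is bonded to no reacting atom. In each product the aryl group stands on C5, beside the methoxymethyl group on C8, and C4 carries its hydrogen and is bonded to S7.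

One set of geometries, from B3LYP-D3(BJ)/def2-SVP, serves both levels; the two barriers have one kind of zero: the separated molecules; all barriers here are electronic energies in the gas phase; no lower barrier is named where the two lie within 1.0 kcal/mol. The 2-fluorophenyl member's barrier stands at 5.2 kcal/mol and the 4-chlorophenyl member's at 6.5 kcal/mol at B3LYP-D3(BJ)/def2-SVP; between the two lies a gap of 1.3 kcal/mol, the 2-fluorophenyl member being the lower. For the 2-fluorophenyl member the barrier at ωB97M-V/def2-TZVP is 9.9 kcal/mol, for the 4-chlorophenyl member it is 10.4 kcal/mol: 0.5 kcal/mol apart, and so too close to call. The change from B3LYP-D3(BJ)/def2-SVP to ωB97M-V/def2-TZVP moves the 2-fluorophenyl member's barrier by +4.7 kcal/mol and the 4-chlorophenyl member's by +3.9 kcal/mol; with its sign, as the 4-chlorophenyl member's barrier less the 2-fluorophenyl member's, the gap reads +1.3 kcal/mol and then +0.5 kcal/mol: a move of 0.8 kcal/mol. For the 312 pairs counted in this class, which 247 reactions make up, the same change of level moves a barrier by 3.8 kcal/mol in the median and a pair's gap by 0.3 kcal/mol, sizes without sign; eight of ten gaps move by 0.7 kcal/mol or less; 99 of the pairs have a gap that is called at B3LYP-D3(BJ)/def2-SVP: at ωB97M-V/def2-TZVP the order is kept in 84 of these, turned round in none and too close to call in 15; this pair is among those counted. Turning to a further pair of the class, the gap at ωB97M-V/def2-TZVP is usually found within 0.7 kcal/mol of the gap at B3LYP-D3(BJ)/def2-SVP; a single barrier is another matter: its median move, 3.8 kcal/mol, is at least twice the gap's, 0.3 kcal/mol; these numbers leave aside how near either level comes to the truth. This pair's gap moves by 0.8 kcal/mol, beyond the 0.7 kcal/mol that eight of ten keep; the 2-fluorophenyl member has the lower barrier at B3LYP-D3(BJ)/def2-SVP; at ωB97M-V/def2-TZVP the two are too close to call.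

How often such an estimate holds was counted on some computed cases of the class; for further cases it may hold less often.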